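Let us put on the board what the forecaster could see, and what was hidden. Visible were the two reactants, `C=[CH:1][O:9]C` and `N=[C:3]=[O:5]`, the single product `[H]/N=[C:3](/[O:5][CH:1]=C)[O:9]C`, and the list of bonds that change. Hidden was every number of the calculation.

We read the drawings ourselves. In the reactants the methoxy oxygen O9 is bonded to the vinylic carbon C1, and C3 is doubly bonded to O5 and to nitrogen. In the product O9 is bonded to C3, and O5 joins C3 to C1. So O9-C3 forms, C1-O5 forms and C1-O9 breaks, while C3-O5 drops to a single bond. The four reacting atoms C1, O9, C3 and O5 make a ring of four at the transition state.

Now the forecast. The forecaster reasoned that O9 would add to an electrophilic C3. It expected O5 to become negatively polarised and to be delivered to C1. The forecaster mistakenly thought that the vinyl group would stabilise positive charge on C1 while C1-O9 loosens (C1 is itself vinylic, and a vinyl cation is poorly stabilised). From this it expected O9-C3 to be the bond that has developed furthest, with C1-O9 only stretched in part. On the barrier, the forecaster argued that a four-centre exchange with a poor leaving group on an unsaturated carbon should be costly. The forecaster judged that making and breaking would both be partly developed, so that the transition state should be called central.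

We turn to the saddle point as calculated, and begin with its geometry. The ring there has lengths of 1.51 Å for O9-C3 and 1.86 Å for C1-O5 and 1.76 Å for C1-O9 at the transition state. For the electronic side of that picture we need a convention: the bond orders are of Wiberg's kind, in the IAO basis and the charges are IAO charges, at B3LYP-D3(BJ)/def2-SVP on the data set's geometries. On the bond from the methoxy oxygen to the isocyanate carbon, O9-C3 stands at 71% of its change in bond order at the transition state. On the two bonds at the vinylic carbon, C1-O5 stands at 44% of its change in bond order, and C1-O9 stands at 54% of its change in bond order. The fourth side of the ring shows a C3-O5 bond order of 1.32. For the charges on that side, the calculation gives C3 with a charge of 0.50 e and O5 with a charge of -0.43 e. Over the ring as a whole, the three forming and breaking bonds have made 56% of their change in bond order on average.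

How high does this ring stand? Before any energy goes on the board we fix the terms: what follows is electronic energy at B3LYP-D3/TZVP in the gas phase wherever nothing else is named, with each barrier counted from the separate reactants, each as the data set optimised it on its own. The saddle point and the energies, at B3LYP-D3/TZVP, come from the RGD1 data set, which assigned the saddle point to this reaction with a trained classifier and reports no path followed from it at a DFT level; ours, on the data set's geometries, are the bond orders and charges, at B3LYP-D3(BJ)/def2-SVP. The calculation gives a 69.0 kcal/mol barrier in electronic energy at B3LYP-D3/TZVP in the gas phase (above the separate reactants, each as the data set optimised it on its own). Between the two sides it gives a 5.1 kcal/mol reaction energy in electronic energy at B3LYP-D3/TZVP in the gas phase (between the molecules of the two sides, each as the data set optimised it on its own). For the way back there is a reverse barrier in electronic energy at B3LYP-D3/TZVP in the gas phase (above the product as the data set optimised it on its own) that comes to 64.0 kcal/mol.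

Now we go down the list item by item. On the look of the saddle point: the blind forecast that the transition state would be central holds: the transition state is central. On the forming bond at the isocyanate carbon: the blind forecast of 1.70 Å for O9-C3 at the transition state is 0.19 Å longer than the calculated value. On the breaking bond: the forecast of 1.85 Å for C1-O9 is 0.09 Å longer than the calculated value and counts as a hit. On the height: the blind forecast of 42.0 kcal/mol for the barrier in electronic energy at B3LYP-D3/TZVP in the gas phase (above the separate reactants, each as the data set optimised it on its own) lies 27.0 kcal/mol under the calculated value.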